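Can you take me through the step in `CC(=O)N[C@H:4]1C[CH:7]=[CH:3][CH:9]=[CH:8]1>>CC(=O)N[C:4]1=[CH:8][CH:9]=[CH:3][CH2:7]C1`: which bonds change, and what barrier does the calculation give for it?

H4-C7 forms and H4-C4 breaks: those are the two bonds to be made and broken. The step drawn here, read from left to right, is a [1,5]-sigmatropic hydrogen shift.

Start with the reactant. It is a six-membered carbon ring holding a conjugated diene and one unlabelled methylene carbon. Reading round the ring as drawn, we pass C4, the methylene carbon, C7, C3, C9 and C8, and then return to C4. C7-C3 and C8-C9 are the double bonds of the reactant.

C4 is the saturated ring carbon that holds the shifting hydrogen. It bears H4, the nitrogen of an acetamide group, C8 and the methylene carbon, and it is a stereocentre as drawn. The acetamide group keeps its nitrogen, its own hydrogen on that nitrogen and its acetyl group through the whole step. C7 starts as a diene carbon with one hydrogen of its own, and it is bonded to the same methylene carbon as C4. The hydrogen therefore travels between two atoms that are also linked through that one ring carbon.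

In the same step, C4-C8 rises to a double bond and C9-C3 rises to a double bond, while C8-C9 drops to a single bond and C3-C7 drops to a single bond. The product has a new diene running from C4 through C8 and C9 to C3, with the amide nitrogen now on a double-bonded C4, and C7 is now a methylene carbon bearing the former H4.

On geometries from B3LYP-D3(BJ)/def2-SVP throughout: electronic energies in the gas phase, with barriers from the reactant at its lowest located minimum. The barrier of this step: 43.7 kcal/mol at M06-2X/def2-TZVP; 43.8 kcal/mol at ωB97M-V/def2-TZVP; the move, +0.1 kcal/mol. In its class, 502 steps computed alike, the same change comes to +0.2 kcal/mol in the median and to between -0.4 kcal/mol and +1.0 kcal/mol in eight of ten: this step lies inside that span. Between M06-2X/def2-TZVP and ωB97M-V/def2-TZVP the class's median move is small, +0.2 kcal/mol: on a next step of this class computed alike it is the allowance that counts: 0.8 kcal/mol around the barrier at M06-2X/def2-TZVP with the median added, as in eight of ten or more of these steps. Held against this step: the sum, 43.9 kcal/mol, lies 0.1 kcal/mol from the barrier at ωB97M-V/def2-TZVP, 43.8 kcal/mol: inside the allowance.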